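`C[BH-:8](C)[N+:5](c1ccco1)=[CH2:9]`

A: One group changes between the two reactants, the group on N5. The 2-furyl member is `C[BH-:8](C)[N+:5](c1ccco1)=[CH2:9]` and the acetoxymethyl member is `CC(=O)OC[N+:5]([BH-:8](C)C)=[CH2:9]`.

B: What are the two groups, as drawn?

A: The 2-furyl group is a five-membered ring holding one oxygen atom. The acetoxymethyl group is an open chain, a methylene carbon carrying an acetate oxygen. Everything else is shared: B8 carries two methyl groups and H8, and C9 is a methylene end double-bonded to N5.

B: And the step itself?

A: For the 2-furyl member it is drawn as `C[BH-:8](C)[N+:5](c1ccco1)=[CH2:9]>>C[B:8](C)[N:5](c1ccco1)[CH3:9]`. In the same step, B8-H8 breaks, H8-C9 forms and C9-N5 drops to a single bond. The acetoxymethyl member is drawn the same way, with its own group on N5.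

B: Where does the changed group sit relative to all that?

A: On N5, which is bonded to both B8 and C9. H8 moves between those two atoms, and the group stands next to each of them.

B: Then the questions are open. Does a change on N5 reach the barrier at all? In which direction, and by how much? And where do the transition states differ: in H8-C9, in B8-H8, or in the charges?

A: For the energies, the level is ωB97M-V/def2-TZVP//B3LYP-D3(BJ)/def2-SVP in the gas phase and the energies are given in electronic energy, unless something else is named; a barrier is counted from the reactant at its lowest located minimum. In the calculation, going from the acetoxymethyl member to the 2-furyl member lowers the barrier in electronic energy above the reactant at its lowest located minimum at ωB97M-V/def2-TZVP//B3LYP-D3(BJ)/def2-SVP in the gas phase by 1.9 kcal/mol, from 24.2 kcal/mol to 22.3 kcal/mol.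

B: Now each transition state, bond by bond. The group sits on N5, and C9 is the atom that takes up H8. How long is H8-C9 in each member?

A: In the optimised structures, H8-C9 at the transition state of the acetoxymethyl member, 1.97 Å, is longer than that bond at the transition state of the 2-furyl member, 1.85 Å.

B: And the bond on the other side of H8?

A: Here B8-H8 at the transition state of the acetoxymethyl member, 1.27 Å, and that bond at the transition state of the 2-furyl member, 1.26 Å, are about the same.

B: What about the atoms at the two ends of that path?

A: The charges are IAO charges and the bond orders are of Wiberg's kind, in the IAO basis, at B3LYP-D3(BJ)/def2-SVP. On the boron end, the charge on B8 at the transition state of the acetoxymethyl member, 0.07 e, is more negative than that at the transition state of the 2-furyl member, 0.11 e. On the carbon end, the charge on C9 at the transition state of the 2-furyl member, -0.03 e, is more negative than that at the transition state of the acetoxymethyl member, 0.03 e.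

B: Where do the two saddle points stand on the path, and where does the step end?

A: Along the path, the transition state is early in both members. For the whole step, the reaction energy in electronic energy between the reactant and the product, each at its lowest located minimum at ωB97M-V/def2-TZVP//B3LYP-D3(BJ)/def2-SVP in the gas phase for the acetoxymethyl member, -39.5 kcal/mol, and that for the 2-furyl member, -39.3 kcal/mol, are about the same.

B: And at the level used for the geometries?

A: There, the barrier in electronic energy above the reactant at its lowest located minimum at B3LYP-D3(BJ)/def2-SVP in the gas phase for the 2-furyl member, 23.5 kcal/mol, is lower than that for the acetoxymethyl member, 25.4 kcal/mol.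

B: Now H8 itself, moving between B8 and C9: what charge does it carry in each member?

A: The charge on H8 at the transition state of the 2-furyl member, 0.02 e, is more positive than that at the transition state of the acetoxymethyl member, -0.02 e.

B: Does the charge on H8 go along with the barrier in this pair?

A: In this pair the lower barrier in electronic energy above the reactant at its lowest located minimum at ωB97M-V/def2-TZVP//B3LYP-D3(BJ)/def2-SVP in the gas phase goes with the more positive charge on H8 at the transition state.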